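Only the drawing of the reaction lay before the forecaster: `c1c(nccc1N)C(N1CCC2(CC1)CCN(CC2)Cc1cc[cH:3][cH:2][c:7]1Oc1ccccc1OC)=O.F[C:1](F)F>>c1c(C(N2CCC3(CC2)CCN(CC2[C:7](Oc4c(cccc4)OC)[C@@H:2]([CH:3]=CC=2)[C:1](F)(F)F)CC3)=O)nccc1N`. Every computed energy and length lay out of its sight. The change drawn is an addition of a small carbon radical to a carbon of a six-membered aromatic ring.

What can be read off the drawing? C2 carries a hydrogen and sits in the ring between C3 and C7, and C7 bears the oxygen of the aryloxy group. In the product, C2 holds both its hydrogen and the trifluoromethyl group. C2-C1 forms there, while C7-C2 and C2-C3 each drop to a single bond as drawn. The drawing gives no height for the barrier and no distance between C1 and C2 in the transition structure. Those are the two things a forecast has to supply, and the structures are all it has to go on.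

The forecaster reasoned that the strong new carbon-carbon bond should outweigh what the ring gives up. It concluded that the step would release energy and that the transition state would come early. The forecaster pictured the trifluoromethyl radical as a species that seeks electron-rich pi systems. It argued that the aryloxy group would donate electron density into the ring. It reasoned that attack at C2 would place unpaired spin on C7 where the oxygen lone pair could stabilise it. The forecaster thought that charge transfer from the ring to the radical would lower the barrier, and it assumed that dispersion contact with the large substrate would help as well. An early transition state should also have a long forming bond, the forecaster inferred.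

Before any height can be weighed, its terms have to be fixed. Counting starts at the separate molecules, with gas-phase electronic energy. The origin of both energies and geometries is OrbMol v2 (a neural network potential).

How high, then, is the climb? The calculation yields a barrier of 2.2 kcal/mol. The blind forecast of 3.0 kcal/mol for the barrier ended up 0.8 kcal/mol too high. A single starting conformer lies behind the barrier.

What separates the two sides in energy? Here the answer is a reaction energy of -23.8 kcal/mol, between the isolated, relaxed molecules of both sides.

What do the two ring bonds at the attacked carbon do? The optimised structures give C7-C2 at 1.39 Å at the reactant end and C2-C3 at 1.39 Å at the path's reactant end. Then come C7-C2 at 1.41 Å at the transition state and C2-C3 at 1.41 Å at the transition state, and then C7-C2 at 1.50 Å at the product end of the path and C2-C3 at 1.50 Å at the product end of the path.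

One distance is open, and it belongs to the new bond. Its finished length is C2-C1 at 1.54 Å at the end of the path. The decisive figure is C2-C1 at 2.22 Å at the transition state. The forecast of 2.30 Å for C2-C1 was 0.08 Å too long. The potential imitates ωB97M-V in def2-TZVPD. The energy of the separated reactants was raised by four tenths of a kcal/mol, a shift fitted to DFT on similar steps.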